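Bonds to make and break in `CC(c1c(OCCOCCOc2c(C(C)(C)C)cc(cc2O)C(C)(C)C)c(OC[CH:7]=[CH2:6])[c:9]c(c1)C(C)(C)C)(C)C>>CC(C)(C)c1cc(C(C)(C)C)cc(c1OCCOCCOc1c(C(C)(C)C)cc(C(C)(C)C)[c:9]2c1OC[CH:7][CH2:6]2)O`: C6-C9 forms, and C6-C7 drops to a single bond. No bond is drawn as breaking. The step is a closure of a six-membered ring by an aryl radical at an allyl group.

Reading the drawing: C9 is the ring carbon with the open valence and no hydrogen. One neighbour carries a tert-butyl group, and the other carries the oxygen of the allyl ether. C6 is the terminal methylene of the allyl group. C7 is the inner carbon, bonded to the methylene next to that oxygen. In the product, C7 has one hydrogen and the open valence, and C9 has none. The second arene, with its hydroxyl group and two tert-butyl groups, hangs on the ether chain and carries neither reacting atom.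

Questions to keep in mind: how close are C6 and C9 at the transition state, how much has the alkene bond stretched there, and how high is the climb?

For comparison, the alkene has C6-C7 at 1.32 Å at the path's reactant end. Now the key geometry: the optimised structure has C6-C9 at 2.29 Å at the transition state, with C6-C7 measuring 1.35 Å in the transition state. Both bonds also need their final values: C6-C9 at 1.52 Å in the path's last minimum, beside C6-C7 measuring 1.49 Å at the end of the path.

Now the energies. Both energies and geometries were produced by OrbMol v2, a neural network potential. In these notes, barriers start from the minimum at the start of the path, as gas-phase electronic energy. The climb comes out as a 9.5 kcal/mol barrier. The step finishes with a reaction energy of -30.5 kcal/mol, from one end of the path to the other. The path was followed from one initial conformer. The potential was trained to match ωB97M-V with def2-TZVPD.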